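On seeing `CC(C)C[N:7](C)C.C[CH2:9][F:5]>>CC(C)C[N+:7](C)(C)[CH2:9]C.[F-:5]` the forecaster thought of fluoride as a poor leaving group. The step drawn here, read from left to right, is a Menshutkin reaction (an amine with an alkyl halide). Partner A is `CC(C)C[N:7](C)C`, which bears N7, and partner B is `C[CH2:9][F:5]`, which bears F5 and C9. N7 carries two methyl groups and an isobutyl group, and C9 is the methylene carbon of the ethyl group that bears F5. N7-C9 forms in this step and C9-F5 breaks.

The forecaster reasoned that fluoride would be tied to carbon by a short, strong bond. The forecaster argued that the medium would repay only part of that bond's strength through the charge created from two neutral partners. The forecaster expected the strength of that bond to set the height of the barrier. The forecaster inferred a late transition state from the same poor leaving group. The carbon-fluorine bond would have to stretch well past its normal length before fluoride could go, and the nitrogen-carbon bond should already be fairly well formed by then. The forecaster guessed a length for each of these two bonds at the saddle point.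

Turning to the calculation, the path has a single stage. Take the bond that has to go. The computed structures give C9-F5 at 1.42 Å at the reactant end of the path and C9-F5 at 1.93 Å at the transition state. The forecast of 1.95 Å for C9-F5 came out 0.02 Å too long, which counts as a hit.

Now the bond being made. The optimised structures have N7-C9 at 1.53 Å at the product end of the path, and the saddle point itself has N7-C9 at 2.15 Å at the transition state. The forecast of 2.05 Å for N7-C9 came out 0.10 Å too short, which counts as a hit. The three reacting atoms make an angle N7-C9-F5 of 162° at the transition state.

Next comes the energy. Barriers are counted from the complex of the two partners; the geometries were optimised in that medium too; unless something else is named they are given in electronic energy, in a conductor-like polarizable continuum model of acetonitrile, at ωB97M-V/def2-TZVP//B3LYP-D3(BJ)/ma-def2-SVP (with p functions on hydrogen). The price of getting each partner into shape is the place to begin. The electronic distortion energy of partner B at B3LYP-D3(BJ)/ma-def2-SVP (with p functions on hydrogen) in a conductor-like polarizable continuum model of acetonitrile, 34.4 kcal/mol, is larger than that of partner A, 3.3 kcal/mol. Set side by side in those shapes, the partners show an electronic interaction energy of -16.7 kcal/mol between the two distorted partners at the transition state at B3LYP-D3(BJ)/ma-def2-SVP (with p functions on hydrogen) in a conductor-like polarizable continuum model of acetonitrile. On the orbital side, the gap from the HOMO of partner B to the LUMO of partner A at B3LYP-D3(BJ)/ma-def2-SVP (with p functions on hydrogen), 9.4 eV, is larger than the gap from the HOMO of partner A to the LUMO of partner B at B3LYP-D3(BJ)/ma-def2-SVP (with p functions on hydrogen), 6.0 eV.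

Then the climb itself. A first figure for it is a 20.9 kcal/mol barrier in electronic energy above the separated molecules at B3LYP-D3(BJ)/ma-def2-SVP (with p functions on hydrogen) in a conductor-like polarizable continuum model of acetonitrile. The calculation then arrives at a 27.3 kcal/mol barrier in electronic energy above the complex of the two partners at ωB97M-V/def2-TZVP//B3LYP-D3(BJ)/ma-def2-SVP (with p functions on hydrogen) in a conductor-like polarizable continuum model of acetonitrile. The blind forecast of 31.0 kcal/mol for the barrier in electronic energy above the complex of the two partners at ωB97M-V/def2-TZVP//B3LYP-D3(BJ)/ma-def2-SVP (with p functions on hydrogen) in a conductor-like polarizable continuum model of acetonitrile came out 3.7 kcal/mol too high. For the step as a whole, the calculation has a reaction energy in electronic energy between the minima at the two ends of the path at ωB97M-V/def2-TZVP//B3LYP-D3(BJ)/ma-def2-SVP (with p functions on hydrogen) in a conductor-like polarizable continuum model of acetonitrile that comes to -4.2 kcal/mol.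

That leaves the bonding at the top of the climb. Bond orders are Wiberg bond orders in the IAO basis and charges are IAO charges, at B3LYP-D3(BJ)/ma-def2-SVP (with p functions on hydrogen). The charges open with N7 with a charge of -0.25 e at the reactant end of the path, C9 with a charge of 0.07 e and F5 with a charge of -0.39 e. The calculation then shows N7 with a charge of -0.12 e at the transition state, C9 with a charge of 0.02 e and F5 with a charge of -0.73 e. Partner A has given up 0.30 e of charge at the transition state, and partner B has taken up 0.30 e of charge at the transition state.

The two bonds in play come next, and the saddle point shows N7-C9 with a bond order of 0.37 at the transition state and C9-F5 with a bond order of 0.36. N7-C9 stands at 40% of its change in bond order, and C9-F5 stands at 58% of its change in bond order. On average the two forming and breaking bonds stand at 49% of their change in bond order, and the structure has a synchronicity of 0.82 at the transition state. The blind forecast that the transition state would be late does not hold: the saddle point is central.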